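The forecaster's first thought on seeing `C=[CH:6][C@@H:7](C)[C:1](=O)[NH:9]C` was that a vinyl group would have to be handed from carbon to nitrogen. What can be read off the drawing comes before anything else. C7 carries a methyl group, the vinyl carbon C6 and the carbonyl carbon C1; C1 is bonded to N9, which bears a methyl group and a hydrogen. The products are `C[CH:7]=[C:1]=O` and `C=[CH:6][NH:9]C`. To get there, N9-C6 forms, C7-C6 breaks and N9-C1 breaks. The reacting atoms N9, C1, C7 and C6 close a ring of four atoms at the transition state.

What did the forecaster make of this? The forecaster reasoned that nothing in the structure would help such a four-centre exchange. It reasoned that the terminal methylene group on C6 could not take part in any wider cyclic array. The forecaster argued that the lone pair on N9 would have to be pulled out of its conjugation with the carbonyl group to reach C6. The forecaster judged the amide bond from C1 to N9 to be unusually strong for a single bond, and it thought the overlap in a four-centre arrangement would be poor. The forecaster assumed that the two fragments would lie much higher in energy than the amide. From that climb the forecaster inferred that the transition state should sit toward the product side and would be late. In the forecaster's view C7-C6 should then be largely severed there, and N9-C6 was expected to be on its way to closing at a still long distance. From the four-centre geometry, the lost conjugation and the climb to the products, the forecaster concluded that the barrier should be very large.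

What has to be known to test this? The geometry of the saddle point comes before any energy. How close has N9 come to C6? The optimised structure has an N9-C6 distance of 1.64 Å at the transition state, against an N9-C6 distance of 1.38 Å at the product end of the path. On this contact, the blind forecast of 1.95 Å for N9-C6 at the transition state was 0.31 Å too long. How far has the vinyl carbon moved away from C7? The bond starts from a C7-C6 distance of 1.51 Å at the reactant end of the path, and the saddle point shows a C7-C6 distance of 1.91 Å at the transition state. The forecast of 2.15 Å for C7-C6 was 0.24 Å too long. The third bond of the ring is the amide bond, for which the calculation finds an N9-C1 distance of 1.37 Å at the reactant end of the path and an N9-C1 distance of 1.56 Å at the transition state.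

Lengths alone do not say how far each bond has changed. A convention is needed for that: the charges are IAO charges and the bond orders are of Wiberg's kind, in the IAO basis, at B3LYP-D3(BJ)/def2-SVP. In this measure N9-C6 has made 60% of its change in bond order at the transition state, and C7-C6 has made 45% of its change in bond order. For the amide bond, N9-C1 has made 37% of its change in bond order. Between the two bonds at nitrogen, at the transition state, N9-C6 is further along than N9-C1. The bond from C7 to C1, which becomes the ketene's double bond in the drawing, has a bond order of 1.16 for C7-C1 at the transition state. Does charge move within the ring? On nitrogen the calculation has a charge of -0.33 e on N9 at the reactant end of the path and a charge of -0.18 e on N9 at the transition state; C7 carries a charge of -0.14 e on C7 at the reactant end of the path and a charge of -0.24 e on C7 at the transition state. Where along the way does the saddle point stand? Over the whole ring, the three forming and breaking bonds have made 48% of their change in bond order on average, with a synchronicity of 0.87 at the transition state, and the path has a single stage. As to its position, the blind forecast that the transition state would be late does not hold: the transition state is central.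

Now the energies, and what must be settled before any of them is how they are counted: energies are given in electronic energy at ωB97M-V/def2-TZVP//B3LYP-D3(BJ)/def2-SVP in the gas phase, unless something else is named, and a barrier is counted from the minimum at the reactant end of the path. How much does the fragmentation cost from end to end? The two ends of the path are separated by a reaction energy in electronic energy between the minima at the two ends of the path at ωB97M-V/def2-TZVP//B3LYP-D3(BJ)/def2-SVP in the gas phase that comes to 35.1 kcal/mol. How high is the saddle point, and does the answer depend on the functional? Computed on the geometry's own level there is an 86.1 kcal/mol barrier in electronic energy above the minimum at the reactant end of the path at B3LYP-D3(BJ)/def2-SVP in the gas phase. A second functional yields an 86.7 kcal/mol barrier in electronic energy above the minimum at the reactant end of the path at M06-2X/def2-TZVP//B3LYP-D3(BJ)/def2-SVP in the gas phase. The third gives an 87.1 kcal/mol barrier in electronic energy above the minimum at the reactant end of the path at ωB97M-V/def2-TZVP//B3LYP-D3(BJ)/def2-SVP in the gas phase. Against this value, the blind forecast of 68.0 kcal/mol for the barrier in electronic energy above the minimum at the reactant end of the path at ωB97M-V/def2-TZVP//B3LYP-D3(BJ)/def2-SVP in the gas phase was 19.1 kcal/mol too low.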